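`CC[CH:2]=[C:8]=O.CC(C)=[C:3]=[O:1]`

Two bonds have to be made in this step, and two double bonds have to give way to single ones: C2-C3 forms and C8-O1 forms, while C2-C8 drops to a single bond and C3-O1 drops to a single bond. No atom is lost or gained, and the product holds every atom of both reactants.

The partners are ethylketene and dimethylketene. In ethylketene, `CC[CH:2]=[C:8]=O`, C2 carries one hydrogen and an ethyl group and is double-bonded to C8, and C8 is double-bonded in turn to an unlabelled oxygen. In dimethylketene, `CC(C)=[C:3]=[O:1]`, the central carbon C3 is double-bonded to O1 on one side and, on the other, to a carbon that carries two methyl groups. That carbon has no label, and its double bond to C3 stands in the product as well.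

The product, `CC[C@H:2]1[C:8](=O)[O:1][C:3]1=C(C)C`, holds a four-membered ring. Going round that ring, one meets C2, C8, O1 and C3, and C3 is joined back to C2. C2 and C8 come from ethylketene, O1 and C3 from dimethylketene. C2 keeps its hydrogen and its ethyl group, and it is drawn as a stereocentre, which neither reactant has. C8 keeps its unlabelled oxygen as a carbonyl group and stands between C2 and O1. O1, the end atom of dimethylketene, is now the ring oxygen, with single bonds to C3 and C8. C3 keeps its double bond to the carbon with the two methyl groups, and that carbon stands outside the ring. The ethyl group therefore ends on a ring atom, and the two methyl groups end on the exocyclic carbon attached to C3.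

A card of this reaction's class is counted over 44 reactions that we have computed ourselves, each with a path that joins its two ends; each is, as drawn, a [2+2] cycloaddition of two ketenes to a 4-alkylidene beta-lactone (the diketene type); all of them pair ketene or a monosubstituted ketene with a disubstituted ketene, and have 8 to 10 non-hydrogen atoms in all. At ωB97M-V/def2-TZVP//B3LYP-D3(BJ)/def2-SVP in the gas phase, all energies are electronic; a barrier counts from the separated molecules. On the card the middle eight tenths of the barriers run from 9.5 kcal/mol to 20.2 kcal/mol, around a median of 15.7 kcal/mol. With each member left out in turn, the median of the others misses its barrier by 3.5 kcal/mol on the mean and comes within two kcal/mol for 43% of them. This reaction's own estimate, made without it, is 15.5 kcal/mol. The barrier from the calculation itself is 19.3 kcal/mol. Among the card's barriers this one lies inside the span that holds eight of ten. At 3.8 kcal/mol too low, the estimate's miss is about as large as the card's mean error of 3.5 kcal/mol. At the saddle point, C2-C3 measures 1.63 Å to 2.05 Å in eight of ten of the card's reactions, 1.92 Å by the card's estimate and 1.61 Å in the calculation; C8-O1 measures 2.18 Å to 2.51 Å in eight of ten of the card's reactions, 2.42 Å by the card's estimate and 2.45 Å in the calculation. Judged by how far the bond changes have come, the transition state is central.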